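`CC(C)C/[CH:7]=[CH:9]/[CH2:8][SiH:4](C)C`

What does exchanging the isobutyl group on C7 in `CC(C)C/[CH:7]=[CH:9]/[CH2:8][SiH:4](C)C>>CC(C)C[C@H:7]([CH:9]=[CH2:8])[SiH:4](C)C` for the 2-chlorophenyl group in `C[SiH:4](C)[CH2:8]/[CH:9]=[CH:7]/c1ccccc1Cl>>C[SiH:4](C)[C@@H:7](c1ccccc1Cl)[CH:9]=[CH2:8]` do to the barrier of this silicon shift, and to its transition state?

Both reactions share the same core. A silicon atom, Si4, carrying two methyl groups and one hydrogen, is bonded to the methylene carbon C8; C8 is joined to C9, and C9 is double-bonded to C7. In both, Si4 moves from one end of this three-carbon unit to the other: Si4-C7 forms, Si4-C8 breaks, C8-C9 rises to a double bond and C9-C7 drops to a single bond, in the same step. C8 ends as the methylene end of a vinyl group, and C7 ends with four different substituents: Si4, C9, a hydrogen and the varied group.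

The one change stands on C7 itself, an atom that gains a bond. In the isobutyl member C7 carries a methylene carbon of an open chain; in the 2-chlorophenyl member it carries a carbon of a six-membered ring, with chlorine on the neighbouring ring atom. Two questions are open. How high is the barrier in each member? And what happens at each transition state to the two silicon bonds, to the charge on C8 and to the evenness of the change?

For the energies here, barriers are counted from the reactant at its lowest located minimum; unless something else is named they are given in electronic energy, in the gas phase, at ωB97M-V/def2-TZVP//B3LYP-D3(BJ)/def2-SVP. In the calculation, going from the isobutyl member to the 2-chlorophenyl member lowers the barrier in electronic energy above the reactant at its lowest located minimum at ωB97M-V/def2-TZVP//B3LYP-D3(BJ)/def2-SVP in the gas phase by 2.0 kcal/mol, from 48.9 kcal/mol to 46.9 kcal/mol.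

Now the transition states. Bond orders are Wiberg bond orders in the IAO basis and charges are IAO charges, at B3LYP-D3(BJ)/def2-SVP. The varied group stands on C7. The bond to ask about now is Si4-C7, beside Si4-C8, the bond that silicon leaves. How do these two stand in each member? Si4-C8 is further along than Si4-C7 at the transition state of the isobutyl member. Si4-C8 is further along than Si4-C7 at the transition state of the 2-chlorophenyl member. Set side by side, the two members are about the same in the mean share of their change in bond order that the two forming and breaking bonds have made, the charge on Si4 and the charge on C7, all at the transition state. On the position along the path, the transition state is central in both members.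

How evenly do the bonds change in the two members? The synchronicity at the transition state of the isobutyl member, 0.55, is larger than that at the transition state of the 2-chlorophenyl member, 0.45. Where does the step end? Comparing the two sides, the reaction energy in electronic energy between the separate, relaxed molecules of the two sides at ωB97M-V/def2-TZVP//B3LYP-D3(BJ)/def2-SVP in the gas phase for the isobutyl member, 2.6 kcal/mol, and that for the 2-chlorophenyl member, 3.1 kcal/mol, are about the same. Seen from the geometry calculations, the barrier in electronic energy above the reactant at its lowest located minimum at B3LYP-D3(BJ)/def2-SVP in the gas phase for the isobutyl member, 51.3 kcal/mol, is higher than that for the 2-chlorophenyl member, 46.4 kcal/mol.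

What charge sits on C8, the atom that gives up silicon? The charge on C8 at the transition state of the isobutyl member, -0.48 e, is more negative than that at the transition state of the 2-chlorophenyl member, -0.42 e. Which charge on C8 goes with the lower barrier in this pair?

In this pair the lower barrier in electronic energy above the reactant at its lowest located minimum at ωB97M-V/def2-TZVP//B3LYP-D3(BJ)/def2-SVP in the gas phase goes with the less negative charge on C8 at the transition state.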